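Which bonds change in `CO[CH:3]=[CH2:8].[OH:2][CH2:5][CH3:1]>>[O:2]=[CH2:5].CO[CH:3]([CH3:8])[CH3:1]`, and what barrier does this step have in two kinds of calculation?

Two new bonds have to form, H2-C8 and C1-C3, and two bonds have to break, O2-H2 and C5-C1. By its class are meant the steps of two public data sets, computed anew, that share its pattern of bonds formed, broken and changed in order between the same elements.

Let us go through it slowly, starting with what each molecule is. One of the two reactants, `[CH2:8]=[CH:3]OC`, is methyl vinyl ether. Its double bond joins C3 and C8. C3 carries the methoxy group through the ether oxygen, and it also carries one hydrogen. C8 is a plain methylene end with two hydrogens and no other group. The other reactant, `[CH3:1][CH2:5][OH:2]`, is ethanol. Its hydroxyl oxygen O2 holds H2 and is bonded to C5, a methylene carbon with two hydrogens. C5 in turn is bonded to C1, the methyl carbon with its three hydrogens. Neither molecule has a ring as drawn, and no atom in them bears a formal charge.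

Now take the atoms that travel. H2 passes from O2 to C8. The methyl carbon C1 passes from C5 to C3, taking its three hydrogens along. Ethanol hands over these two pieces, and each end of the double bond receives one of them. O2 and C5 stay bonded to each other, and C5-O2 rises to a double bond. C3-C8 drops to a single bond. At the saddle point the reacting atoms form a ring of six atoms, in the sequence H2, O2, C5, C1, C3, C8. The methoxy group stays on C3 as drawn.

What comes out is formaldehyde, `C=O`, and isopropyl methyl ether, `CO[CH:3]([CH3:8])[CH3:1]`, in which C3 now bears the methoxy group, one hydrogen and two methyl groups, C1 and C8.

Geometries from B3LYP-D3(BJ)/def2-SVP; on them electronic energies in the gas phase, barriers from the separated molecules. This step's barrier is 77.5 kcal/mol at B3LYP/def2-SVP and 71.9 kcal/mol at B3LYP-D3(BJ)/def2-SVP: it moves by -5.6 kcal/mol. Among the 68 steps of its class computed alike the median move is -6.6 kcal/mol; between -8.1 kcal/mol and -5.6 kcal/mol lie eight of ten: this step lies at the upper edge of that span. In eight of ten or more of these steps the class's median, added to the barrier at B3LYP/def2-SVP, gave the barrier at B3LYP-D3(BJ)/def2-SVP to within 1.5 kcal/mol: on a next step of the class computed alike allow for that much. This step's own sum, 70.9 kcal/mol, misses its barrier at B3LYP-D3(BJ)/def2-SVP by 1.0 kcal/mol: within the allowance; without the median added the miss is 5.6 kcal/mol; this step is itself among the 68 steps counted.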